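Which bonds have to be made and broken in `C[C:5](=[CH2:7])[CH-:2][N+:4]#[C:6]c1ccco1>>C[C:5]1=[CH:2][N:4]=[C:6](c2ccco2)[CH2:7]1`?

As drawn, from left to right, this step is a 1,5-electrocyclisation of a C-vinyl nitrile ylide.

C6-C7 is the one bond that forms: it joins the two ends of a five-atom chain that runs C7, C5, C2, N4, C6. No bond breaks.

What is the molecule on the left? It is an open chain, neutral overall, that carries a formal plus on N4 and a formal minus on C2. C7 is a terminal methylene carbon, joined by a double bond to C5, and C6 is joined by a triple bond to N4.

What is the molecule on the right? It is a five-membered ring of four carbons and one nitrogen, free of formal charges.

What becomes of the multiple bonds in the drawing? C5-C7 drops to a single bond and C2-C5 rises to a double bond. The triple bond at N4 is drawn as a double bond in the product, and both formal charges are gone.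

What else sits at the reacting atoms? C6 carries a furyl group, attached through the ring carbon next to oxygen, and C5 carries a methyl group. C2 bears one hydrogen and C7 bears two.

Both reaction energies are differences between the reactant and the product, each at its lowest located minimum, product side less reactant side; the level is B3LYP-D3(BJ)/def2-SVP in the gas phase, for geometries and harmonic frequencies too; in this class one molecule becomes another. A correction of +1.8 kcal/mol leads from this step's reaction energy of -42.4 kcal/mol in electronic energy to -40.6 kcal/mol with zero-point energy. Every vibration keeps some energy even at absolute zero, its zero-point energy; the number of molecules stays the same, so no free motion is traded for vibration: the correction comes from vibrations that have grown stiffer or softer. Over all 14,077 computed steps in which one molecule becomes another, whatever their class, none larger than 26 non-hydrogen atoms, the middle one of the corrections is 0.0 kcal/mol; four in five stay between -0.9 kcal/mol and +1.8 kcal/mol; without a class to go by, the estimate is the electronic reaction energy itself, give or take 1.8 kcal/mol. Among 99 counted steps of this class the median correction is +1.9 kcal/mol; +1.6 kcal/mol to +2.1 kcal/mol holds four in five; this step lies inside that range. Knowing the class sharpens the estimate: add 1.9 kcal/mol to the electronic reaction energy of a further step to reach the one with zero-point energy, margin 0.3 kcal/mol (how far that range reaches from its median); what the margin covers is the correction's spread, not the error of a reaction energy. Worked on this step, the rule by the count of molecules keeps -42.4 kcal/mol; computed: -40.6 kcal/mol; 1.8 kcal/mol apart, inside the count's margin of 1.8 kcal/mol. With the class known, -42.4 kcal/mol plus 1.9 kcal/mol comes to -40.5 kcal/mol, which leaves 0.1 kcal/mol to the computed -40.6 kcal/mol, inside the class's margin of 0.3 kcal/mol; the nearer estimate is the class's. With the geometries unchanged, a better level, ωB97M-V/def2-TZVP, gives this step an electronic reaction energy of -49.5 kcal/mol.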